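Consider the fragmentation `C[C@:8](N)([OH:3])[CH2:9][CH:7]=O>>C[C:8](N)=[CH2:9].O=[CH:7][OH:3]`, treated at B3LYP/def2-SVP on geometries from B3LYP-D3(BJ)/def2-SVP in the gas phase. What is the barrier, as electronic energy counted from the minimum at the reactant end of the path? How long is each forming or breaking bond at the transition state?

Which bonds change? The hydroxyl oxygen O3 leaves C8 and ends on the aldehyde carbon C7. So C8-O3 breaks, C7-O3 forms, C9-C7 breaks, and C8-C9 rises to a double bond. The reacting atoms C8, O3, C7 and C9 close a ring of four.

What should such a shift cost? The forecaster reasoned that a four-centre migration would be intrinsically expensive, but that the amino group on C8 should support positive character there as the oxygen departs, and that the aldehyde carbon should accept the oxygen readily, so the barrier should be high yet below that of an unassisted shift. On the energy: the blind forecast of 48.0 kcal/mol for the barrier in electronic energy above the minimum at the reactant end of the path at B3LYP/def2-SVP//B3LYP-D3(BJ)/def2-SVP in the gas phase came out 7.4 kcal/mol too high.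

How close should the oxygen be to its new carbon? The forecaster expected a long but engaged contact, the carbonyl carbon being only partly pyramidalised. At this level, the blind forecast of 1.95 Å for C7-O3 at the transition state came out 0.25 Å too long.

How stretched should the carbon-carbon bond be? The forecaster expected it to cleave late in the motion and yet to be markedly elongated at the saddle point. For this bond, the forecast of 2.10 Å for C9-C7 came out 0.49 Å too long. As for the sequence, along the path C9-C7 lags behind C8-O3.

To sum up, the barrier is 40.6 kcal/mol in electronic energy, counted from the reactant, at B3LYP/def2-SVP in the gas phase. At the saddle point C7-O3 is 1.70 Å, C9-C7 is 1.61 Å and C8-O3 is 2.11 Å.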